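Of the four ways in which `Cl/[CH:3]=[CH:2]/[CH:4]=[CH2:8]` can add to `NC(=O)[CH:9]=[CH2:6]`, which have barriers that can be told apart?

In the diene, C3 carries the chlorine and C8 is the unsubstituted methylene end; in the dienophile, C9 carries the amide group and C6 is the methylene end. Two carbon-carbon bonds must form, and the four terminal carbons can pair in two ways. In the meta pairing C8 joins C9 and C3 joins C6, as `Cl/[CH:3]=[CH:2]/[CH:4]=[CH2:8].NC(=O)[CH:9]=[CH2:6]>>NC(=O)[C@H:9]1[CH2:8][CH:4]=[CH:2][C@@H:3](Cl)[CH2:6]1` sets out, and C6 ends up between the two substituted ring carbons. In the ortho pairing C8 joins C6 and C3 joins C9, and the chlorine and the amide group stand on neighbouring ring carbons. Either way a six-membered ring closes: C4-C2 rises to a double bond, and C8-C4, C2-C3 and C9-C6 each drop to a single bond. Each pairing goes by two names, endo and exo, with the same bonds and different products: endo meta leads to `NC(=O)[C@H]1CC=C[C@@H](Cl)C1`, exo meta to `NC(=O)[C@H]1CC=C[C@H](Cl)C1`, exo ortho to `NC(=O)[C@@H]1CCC=C[C@H]1Cl` and endo ortho to `NC(=O)[C@@H]1CCC=C[C@@H]1Cl`. In all four transition states the amide carbonyl group is s-cis to the C9-C6 double bond, with the reacting atoms in a ring of six atoms.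

For the progress of a bond, bond orders are Wiberg bond orders in the IAO basis, at B3LYP-D3(BJ)/def2-SVP. How far has each new bond come at each transition state? How high is each barrier from the common zero? Do the endo and exo paths of one pairing stand apart?

Take the endo meta path, with C8 approaching C9 and C3 approaching C6. In the optimised structure, C8-C9 at the transition state of the endo meta path, 2.34 Å, is longer than C3-C6, 2.16 Å. C8-C9 stands at 31% of its change in bond order at the transition state of the endo meta path, and C3-C6 stands at 39% of its change in bond order. For the energies of the paths, the level is ωB97M-V/def2-TZVP//B3LYP-D3(BJ)/def2-SVP in the gas phase and the energies are given in electronic energy, unless something else is named; a barrier is counted from the separated molecules. This path has a barrier on the endo meta path of 17.8 kcal/mol in electronic energy above the separated molecules at ωB97M-V/def2-TZVP//B3LYP-D3(BJ)/def2-SVP in the gas phase. For the whole step, the calculation has a reaction energy on the endo meta path of -45.8 kcal/mol in electronic energy between the separate, relaxed molecules of the two sides at ωB97M-V/def2-TZVP//B3LYP-D3(BJ)/def2-SVP in the gas phase.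

The exo ortho path pairs the atoms the other way, with C8 approaching C6 and C3 approaching C9. Here, C8-C6 at the transition state of the exo ortho path, 2.09 Å, is shorter than C3-C9, 2.45 Å. C8-C6 stands at 43% of its change in bond order at the transition state of the exo ortho path, and C3-C9 stands at 27% of its change in bond order. It shows a barrier on the exo ortho path of 15.7 kcal/mol in electronic energy above the separated molecules at ωB97M-V/def2-TZVP//B3LYP-D3(BJ)/def2-SVP in the gas phase. Its product side comes with a reaction energy on the exo ortho path of -48.1 kcal/mol in electronic energy between the separate, relaxed molecules of the two sides at ωB97M-V/def2-TZVP//B3LYP-D3(BJ)/def2-SVP in the gas phase.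

The endo ortho path keeps this pairing. In its computed structure, C3-C9 at the transition state of the endo ortho path, 2.44 Å, is longer than C8-C6, 2.10 Å. C8-C6 stands at 43% of its change in bond order at the transition state of the endo ortho path, and C3-C9 stands at 26% of its change in bond order. This path comes to a barrier on the endo ortho path of 16.2 kcal/mol in electronic energy above the separated molecules at ωB97M-V/def2-TZVP//B3LYP-D3(BJ)/def2-SVP in the gas phase. The ring closure carries a reaction energy on the endo ortho path of -46.8 kcal/mol in electronic energy between the separate, relaxed molecules of the two sides at ωB97M-V/def2-TZVP//B3LYP-D3(BJ)/def2-SVP in the gas phase.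

The exo meta path returns to C8 with C9 and C3 with C6. Its optimised geometry is such that C8-C9 at the transition state of the exo meta path, 2.36 Å, is longer than C3-C6, 2.14 Å. C8-C9 stands at 31% of its change in bond order at the transition state of the exo meta path, and C3-C6 stands at 40% of its change in bond order. This path has a barrier on the exo meta path of 17.1 kcal/mol in electronic energy above the separated molecules at ωB97M-V/def2-TZVP//B3LYP-D3(BJ)/def2-SVP in the gas phase. The complete step comes with a reaction energy on the exo meta path of -49.2 kcal/mol in electronic energy between the separate, relaxed molecules of the two sides at ωB97M-V/def2-TZVP//B3LYP-D3(BJ)/def2-SVP in the gas phase.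

Now the two ortho paths side by side. The barrier in electronic energy above the separated molecules at ωB97M-V/def2-TZVP//B3LYP-D3(BJ)/def2-SVP in the gas phase of the endo ortho path and that of the exo ortho path lie 0.5 kcal/mol apart, which counts as about the same. The exo ortho path and the endo ortho path lie too close to name a winner. Within the exo pair of names, the barrier in electronic energy above the separated molecules at ωB97M-V/def2-TZVP//B3LYP-D3(BJ)/def2-SVP in the gas phase on the exo meta path, 17.1 kcal/mol, is higher than that on the exo ortho path, 15.7 kcal/mol. Within the endo pair, the barrier in electronic energy above the separated molecules at ωB97M-V/def2-TZVP//B3LYP-D3(BJ)/def2-SVP in the gas phase on the endo meta path, 17.8 kcal/mol, is higher than that on the endo ortho path, 16.2 kcal/mol. Across the four paths, the calculation finds a range of 2.1 kcal/mol between the lowest and the highest value of the barrier in electronic energy above the separated molecules at ωB97M-V/def2-TZVP//B3LYP-D3(BJ)/def2-SVP in the gas phase in the series.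

And where on the way from the separated molecules to the products do the saddle points stand? The transition state is early in all four paths.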